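For the reaction `Br/[CH:4]=[CH:5]/[CH:3]=[CH2:9].O=C1CCC[C:7](Cl)=[CH:6]1>>O=C1CCC[C@:7]2(Cl)[CH2:9][CH:3]=[CH:5][C@H:4](Br)[C@H:6]12`, how long are the forming bonds at the transition state, how far along does that transition state stand, and how high is the barrier?

The forecaster thought first of the carbonyl group and expected it to make C7 the electrophilic end of the double bond. It reasoned that the bromine on C4 would make C9 the more nucleophilic end of the other molecule. That pairing should favour C9-C7 as the leading contact. The forecaster argued that C7 would become a quaternary centre carrying chlorine, and that pressure from the chlorine and the ring methylene would push that bond out. It concluded that C9-C7 would be the long, lagging bond of the pair and that C4-C6 would be the short, more advanced one.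

For the energy, the forecaster reasoned that the ketone should ease the reaction, and that the chlorine and the bromine would add cost. It expected the new quaternary centre to keep the barrier from going any lower. It guessed the height from what comparable gas-phase cases should give. The forecaster assumed that the bonds would still be long at the saddle point and that the reacting carbons would be only partly pyramidalised. It concluded that the transition state would be central.

As drawn, from left to right, this step is a Diels-Alder reaction.

Partner A is `[CH2:9]=[CH:3]/[CH:5]=[CH:4]/Br`, which bears C3, C4, C5 and C9, and partner B is `O=C1[CH:6]=[C:7](Cl)CCC1`, which bears C6 and C7.

The drawn structures settle the bookkeeping. In partner A the bromine stands on C4, and C9 is the unsubstituted methylene end. Partner B is a six-membered ring ketone in which C6 stands next to the carbonyl carbon and C7 carries the chlorine. Two bonds form, C9-C7 and C4-C6. C3-C5 rises to a double bond, while C9-C3, C5-C4 and C7-C6 each drop to a single bond.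

The geometry of the saddle point is the place to start. At the transition state the reacting atoms form a ring of six atoms, on the endo path, and the calculation finds a single imaginary frequency of 472i cm-1. Along the path the bonds change in one stage.

The bond at the chlorine-bearing carbon comes to a C9-C7 distance of 2.09 Å at the transition state. The forecast of 2.45 Å for C9-C7 is 0.36 Å longer than the calculated value.

On the bromine side, the optimised structure has a C4-C6 distance of 2.44 Å. The forecast of 2.20 Å for C4-C6 is 0.24 Å shorter than the calculated value.

The path ends with a C9-C7 distance of 1.55 Å at the product end of the path and a C4-C6 distance of 1.55 Å.

How far along do these bonds stand? Here by bond order is meant the Wiberg bond order in the IAO basis, by charge the IAO charge, at B3LYP-D3(BJ)/def2-SVP. The saddle point shows a C9-C7 bond order of 0.46 at the transition state and a C4-C6 bond order of 0.27. C9-C7 stands at 47% of its change in bond order, and C4-C6 stands at 28% of its change in bond order. The two forming bonds have made 37% of their change in bond order on average. The structure has a synchronicity of 0.74 at the transition state. The blind forecast that the transition state would be central does not hold: the transition state is early.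

At the transition state, C9-C7 is further along than C4-C6. The blind forecast that C9-C7 would lag behind C4-C6 does not hold. The imaginary mode carries the same two bonds: of the stretching of the two forming bonds in the imaginary mode, C9-C7 makes up 72%.

The bonds of the old frameworks stand as follows in partner A: the computed structure has a C3-C5 bond order of 1.39 at the transition state, a C9-C3 bond order of 1.42 and a C5-C4 bond order of 1.48. Partner B has a C7-C6 bond order of 1.38.

That leaves the energy. The level is ωB97M-V/def2-TZVP//B3LYP-D3(BJ)/def2-SVP in the gas phase, the energies are given in electronic energy and a barrier is counted from the separated molecules, unless something else is named. Across the whole step the calculation arrives at a reaction energy that comes to -38.1 kcal/mol between the separate, relaxed molecules of the two sides, in electronic energy at ωB97M-V/def2-TZVP//B3LYP-D3(BJ)/def2-SVP in the gas phase.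

The cost of reaching the saddle point divides into distortion and interaction. The electronic distortion energy of partner B at B3LYP-D3(BJ)/def2-SVP in the gas phase, 18.1 kcal/mol, is smaller than that of partner A, 21.1 kcal/mol. The 21.1 kcal/mol of electronic energy to distort partner A, the 18.1 kcal/mol of electronic energy to distort partner B and the electronic interaction energy of -21.2 kcal/mol between them add up to the barrier of 18.0 kcal/mol in electronic energy above the separated molecules at B3LYP-D3(BJ)/def2-SVP in the gas phase.

The medium enters next. At B3LYP-D3(BJ)/def2-SVP, in electronic energy, the SMD (solvation model based on density) continuum model of acetonitrile in place of the gas phase moves the barrier, counted from the separated molecules, by 0.2 kcal/mol: the two values count as about the same. At B3LYP-D3(BJ)/def2-SVP, in electronic energy, the SMD (solvation model based on density) continuum model of toluene in place of the gas phase raises the barrier, counted from the separated molecules, by 1.1 kcal/mol.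

Finally, the barrier itself: on the geometries optimised at B3LYP-D3(BJ)/def2-SVP, the saddle point's and those of the minima on both sides, the barrier in electronic energy above the separated molecules in the gas phase comes to 18.0 kcal/mol at B3LYP-D3(BJ)/def2-SVP, 31.9 kcal/mol at B3LYP/6-31G(d), 23.1 kcal/mol at ωB97X-D/def2-SVP, 27.7 kcal/mol at ωB97X-D/def2-TZVP and 25.9 kcal/mol at ωB97M-V/def2-TZVP. The blind forecast of 18.0 kcal/mol for the barrier in electronic energy above the separated molecules at ωB97M-V/def2-TZVP//B3LYP-D3(BJ)/def2-SVP in the gas phase lies 7.9 kcal/mol under the calculated value.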